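The bonds to be made and broken are named by the atom labels of the reaction: `CN(C)[C:8]([N-:1][N+:6]#[C:7]C)=[O:3]>>CN(C)[c:8]1[n:1][n:6][c:7](C)[o:3]1`. As drawn, from left to right, this step is a ring closure of an N-acyl nitrile imine to a 1,3,4-oxadiazole. C7-O3 is the new bond, and no bond is broken outright. The reactant is an open chain in which N1 carries a formal negative charge and N6 a formal positive charge, with N6 joined to C7 by a triple bond. C7 bears a methyl group. C8 is a carbonyl carbon, doubly bonded to O3, singly bonded to N1, and bearing a dimethylamino group. The product is a neutral five-membered ring of two carbons, two nitrogens and one oxygen. C8-O3 drops to a single bond. N1-C8 rises to a double bond. C7-N6, a triple bond in the reactant, is a double bond in the product, and the two formal charges are gone. By reaction energy is meant the difference between the reactant and the product, each at its lowest located minimum; only the level of the energy changes: the geometries are those of B3LYP-D3(BJ)/def2-SVP; all energies are electronic energies in the gas phase. At B3LYP/def2-SVP this step's reaction energy is -22.6 kcal/mol; at B3LYP-D3(BJ)/def2-SVP it is -23.1 kcal/mol; that is a shift of -0.5 kcal/mol. For this class (134 counted steps), the shift has a median of -0.9 kcal/mol, eight of ten from -1.0 kcal/mol to -0.5 kcal/mol; this step is among those counted and lies at the upper end of that span. With a further step of this class in hand, take 0.9 kcal/mol off the value at B3LYP/def2-SVP, and the result estimates its reaction energy at B3LYP-D3(BJ)/def2-SVP, usually to within 0.4 kcal/mol, as far as that span reaches from the median; such a margin covers the move from one level to the other and says nothing of the error left at the second. Worked on this step, -22.6 kcal/mol less 0.9 kcal/mol makes -23.5 kcal/mol; the calculation at B3LYP-D3(BJ)/def2-SVP has -23.1 kcal/mol, 0.4 kcal/mol away, inside the margin.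

How often such an estimate holds was counted on some computed cases of the class; for further cases it may hold less often.

This step's reaction energy is better taken from ωB97M-V/def2-TZVP, which on the same geometries gives -32.0 kcal/mol.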